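Start with the drawing, `C[C@H:6]([OH:8])[C@H:1](C)O>>C[CH2:6][C:1](C)(O)[OH:8]`. C1 and C6 sit next to each other, and each carries a methyl group, a hydroxyl group and one hydrogen. The hydrogen on C1 is H1, and the hydroxyl oxygen on C6 is O8. The hydroxyl on C1 is a bystander, and so are both methyl groups.

Bond bookkeeping: two bonds break, C1-H1 and C6-O8, and two form, C6-H1 and C1-O8. H1 and O8 swap carbons across the carbon-carbon bond. That leaves C1 with two hydroxyl groups and C6 as a methylene end. The reacting atoms form a ring of four atoms at the transition state. Convention for everything below: by bond order is meant the Wiberg bond order in the IAO basis, by charge the IAO charge, at B3LYP-D3(BJ)/def2-SVP.

Now the forecast from the structures alone. The forecaster reasoned that this arrangement would force H1 and O8 into bridging positions at once. It expected a neutral exchange like this to lack any cationic driving force. The forecaster concluded that the barrier would have to pay for all of this. The forecaster pictured hydrogen bridging the carbon-carbon bond at a small stretch, and it reasoned that C6-H1 would be only partly formed at the saddle point. Oxygen was expected to be the poorer bridging partner, and C6-O8 would have to stretch a good deal. The forecaster concluded that the breaking C6-O8 would have lost its bond order faster than the forming C6-H1 would have gained its own.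

What does the saddle point look like? The optimised structure has lengths of 1.52 Å for C6-H1 and 2.24 Å for C1-O8 and 1.66 Å for C1-H1 and 2.04 Å for C6-O8 at the transition state. On the hydrogen side, the forecast of 1.35 Å for C6-H1 came out 0.17 Å too short. The forecast of 1.90 Å for C6-O8 came out 0.14 Å too short, which counts as a hit.

How far has each bond come? C6-O8 has covered 72% of the way to its product bond order, and C1-H1 has covered 70% of the way to its product bond order. On the forming side, C6-H1 has covered 42% of the way to its product bond order, and C1-O8 has covered 15% of the way to its product bond order. The blind forecast that C6-O8 would be further along than C6-H1 at the transition state holds: C6-O8 is further along than C6-H1 at the transition state. As for the sequence, along the path C1-H1 changes before C1-O8, and along the path C6-O8 changes before C1-O8. The four forming and breaking bonds have made 50% of their change in bond order on average at the transition state, and this is a central transition state. The path runs in one stage.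

What charge do the two travelling atoms carry? The calculation has H1 with a charge of 0.10 e at the reactant end of the path and H1 with a charge of -0.09 e at the transition state. Beside that stand O8 with a charge of -0.55 e at the reactant end of the path and O8 with a charge of -0.83 e at the transition state.

Now the height of the step. Barriers are counted from the minimum at the reactant end of the path; unless something else is named they are given in electronic energy, in the gas phase, at ωB97M-V/def2-TZVP//B3LYP-D3(BJ)/def2-SVP. The climb comes out as a 97.2 kcal/mol barrier in electronic energy above the minimum at the reactant end of the path at ωB97M-V/def2-TZVP//B3LYP-D3(BJ)/def2-SVP in the gas phase. The blind forecast of 68.0 kcal/mol for the barrier in electronic energy above the minimum at the reactant end of the path at ωB97M-V/def2-TZVP//B3LYP-D3(BJ)/def2-SVP in the gas phase came out 29.2 kcal/mol too low. For where the step ends, the calculation has a reaction energy in electronic energy between the minima at the two ends of the path at ωB97M-V/def2-TZVP//B3LYP-D3(BJ)/def2-SVP in the gas phase that comes to -8.9 kcal/mol.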